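`C[C:9](=[C:3](O)O)/[CH:7]=[CH:5]\N`

Two hydroxyl groups sit on C3, a methyl group sits on C9, and an amino group and one hydrogen sit on C5, while C7 carries one hydrogen. The reaction as drawn is `C[C:9](=[C:3](O)O)/[CH:7]=[CH:5]\N>>C[C:9]1=[CH:7][C@H:5](N)[C:3]1(O)O`. The bonds that change in this step: a carbon-carbon bond forms, a carbon-carbon single bond becomes a double bond and two carbon-carbon double bonds become single bonds; the members of its class, steps that start from one molecule, drawn from a public data set and recomputed here, share this pattern. In the steps of one class the same bonds change and the same ones share an atom; the members have at most 10 non-hydrogen atoms.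

What is the reactant? It is an open-chain diene whose four chain carbons run C3, C9, C7, C5. C3-C9 and C7-C5 are drawn as double bonds, joined through the single bond C9-C7. C3 holds no hydrogen, and C9 has the methyl group as its third neighbour. The amino group on C5 and the carbon C9 stand cis across C7-C5 as drawn.

Which bonds change? C3 and C5 are the two ends of the chain, and C3-C5 forms between them. C3-C9 drops to a single bond, C7-C5 drops to a single bond, and C9-C7 rises to a double bond. At the saddle point, the reacting atoms C3, C5, C7 and C9 form a ring of four atoms.

What is new in the product? It is a cyclobutene, a ring of four carbons. C3 is now a ring carbon holding both hydroxyl groups, and C5 is a stereocentre bearing the amino group and one hydrogen.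

Geometries from B3LYP-D3(BJ)/def2-SVP; on them electronic energies in the gas phase, barriers from the minimum at the reactant end of the path. This step's barrier is 53.2 kcal/mol at B3LYP-D3(BJ)/def2-SVP and 52.9 kcal/mol at ωB97M-V/def2-TZVP: it moves by -0.3 kcal/mol. Over 388 steps of the class, computed alike, that change has a median of +1.2 kcal/mol; its middle eight tenths run from -0.1 kcal/mol to +2.5 kcal/mol: this step lies under the lower end of that span. The class moves by +1.2 kcal/mol in the median, by less than its allowance; on a single step the median may help or not; what carries over to a next step computed alike is the barrier at B3LYP-D3(BJ)/def2-SVP plus the class's median, with an allowance of 1.3 kcal/mol, as an estimate of the barrier at ωB97M-V/def2-TZVP: the sum lay that near in eight of ten or more of the steps counted. Two distances for this step: 0.3 kcal/mol between its barriers at B3LYP-D3(BJ)/def2-SVP and at ωB97M-V/def2-TZVP as they stand, 1.5 kcal/mol once the median is added (54.4 kcal/mol): the latter is outside the allowance; for this one step adding the median widens the miss. This step is itself among the 388 steps counted.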